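How high is the barrier of the step below at each of several levels of theory, and how far do the numbers differ from level to level?

In `Cc1ccc([N:4]=[N+:5]=[N-:2])cc1.C/[CH:9]=[CH:3]\CC#N>>Cc1ccc([N:4]2[N:5]=[N:2][C@H:9](C)[C@@H:3]2CC#N)cc1`, N4 carries a benzene ring with a methyl group para to the nitrogen, N5 stands in the middle of the azide chain, and N2 is its free end. On the alkene, C9 carries a methyl group and C3 carries a methylene group that bears the cyano group. The product shows what must change: two bonds form, N4-C3 and N2-C9. C3-C9 drops to a single bond, and N4-N5 drops to a single bond. As drawn, from left to right, this step is a 1,3-dipolar cycloaddition of an azide to an alkene. At the saddle point the reacting atoms form a ring of five atoms.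

The saddle point and the minima on both sides were optimised at B3LYP-D3(BJ)/def2-SVP, and every other level here is a single point on those geometries. How high is the saddle point at the level of the geometry? What does each other level give for the barrier and the reaction energy, and what is its shift?

The setting, unless another is named: electronic energy, B3LYP-D3(BJ)/def2-SVP, the gas phase, with a barrier measured from the separated molecules. The calculation arrives at a barrier of 12.4 kcal/mol above the separated molecules, in electronic energy at B3LYP-D3(BJ)/def2-SVP in the gas phase. The step as a whole comes with a reaction energy of -28.7 kcal/mol between the separate, relaxed molecules of the two sides, in electronic energy at B3LYP-D3(BJ)/def2-SVP in the gas phase.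

Next comes PBE0-D3(BJ)/def2-SVP, which keeps the basis set of the geometry's level. Its single point yields a barrier of 12.7 kcal/mol above the separated molecules, in electronic energy at PBE0-D3(BJ)/def2-SVP//B3LYP-D3(BJ)/def2-SVP in the gas phase. For the whole step it has a reaction energy of -36.1 kcal/mol between the separate, relaxed molecules of the two sides, in electronic energy at PBE0-D3(BJ)/def2-SVP//B3LYP-D3(BJ)/def2-SVP in the gas phase. Set against B3LYP-D3(BJ)/def2-SVP, PBE0-D3(BJ)/def2-SVP//B3LYP-D3(BJ)/def2-SVP moves the barrier, counted from the separated molecules, by 0.3 kcal/mol: the two values count as about the same; both barriers are in electronic energy in the gas phase.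

M06-2X/def2-TZVP and ωB97M-V/def2-TZVP share a basis set and stand side by side here. The first of the two yields a barrier of 21.6 kcal/mol above the separated molecules, in electronic energy at M06-2X/def2-TZVP//B3LYP-D3(BJ)/def2-SVP in the gas phase. Its value for the whole step is a reaction energy of -28.8 kcal/mol between the separate, relaxed molecules of the two sides, in electronic energy at M06-2X/def2-TZVP//B3LYP-D3(BJ)/def2-SVP in the gas phase. Set against B3LYP-D3(BJ)/def2-SVP, M06-2X/def2-TZVP//B3LYP-D3(BJ)/def2-SVP raises the barrier, counted from the separated molecules, by 9.2 kcal/mol; both barriers are in electronic energy in the gas phase.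

The second of the pair comes to a barrier of 19.1 kcal/mol above the separated molecules, in electronic energy at ωB97M-V/def2-TZVP//B3LYP-D3(BJ)/def2-SVP in the gas phase. Over the whole step it has a reaction energy of -31.9 kcal/mol between the separate, relaxed molecules of the two sides, in electronic energy at ωB97M-V/def2-TZVP//B3LYP-D3(BJ)/def2-SVP in the gas phase. Set against B3LYP-D3(BJ)/def2-SVP, ωB97M-V/def2-TZVP//B3LYP-D3(BJ)/def2-SVP raises the barrier, counted from the separated molecules, by 6.7 kcal/mol; both barriers are in electronic energy in the gas phase.

The series ends with ωB97X-D/6-311+G(d,p), which has a basis set of its own. This single point yields a barrier of 18.1 kcal/mol above the separated molecules, in electronic energy at ωB97X-D/6-311+G(d,p)//B3LYP-D3(BJ)/def2-SVP in the gas phase. The two sides of the reaction stand at a reaction energy of -32.8 kcal/mol between the separate, relaxed molecules of the two sides, in electronic energy at ωB97X-D/6-311+G(d,p)//B3LYP-D3(BJ)/def2-SVP in the gas phase. Set against B3LYP-D3(BJ)/def2-SVP, ωB97X-D/6-311+G(d,p)//B3LYP-D3(BJ)/def2-SVP raises the barrier, counted from the separated molecules, by 5.7 kcal/mol; both barriers are in electronic energy in the gas phase.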